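Start with what the drawing alone can vouch for: `CC/[CH:7]=[CH:6]/[CH:9]=[CH2:3].O=C[C:5](F)=[CH2:8]>>CC[C@H:7]1[CH:6]=[CH:9][CH2:3][C@:5](F)(C=O)[CH2:8]1`. C7 carries an ethyl group, and C3 is a methylene end. C5 carries a fluorine and a formyl group, and C8 is a methylene end. As drawn, from left to right, this step is a Diels-Alder reaction. Two bonds form, C3-C5 and C7-C8. C5-C8 drops to a single bond, C3-C9 drops to a single bond, C6-C7 drops to a single bond and C9-C6 rises to a double bond. The drawing says nothing about what any of this costs.

What should such a step cost? The forecaster reasoned that joining C3 to C5 and C7 to C8 was the electronically disfavored pairing of the ends. The forecaster expected a barrier raised by that pairing and by the fluorinated quaternary centre at C5. The forecaster reasoned that two pi bonds giving way to two sigma bonds should release a great deal of energy. It thought the quaternary centre and the fluorine would moderate this slightly.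

Before any height can mean anything, its terms have to be fixed: what follows is electronic energy at ωB97M-V/def2-TZVP on geometries from B3LYP-D3(BJ)/def2-SVP in the gas phase, with each barrier counted from the separated molecules, wherever nothing else is named. For this saddle point the calculation finds a 17.1 kcal/mol barrier at ωB97M-V/def2-TZVP//B3LYP-D3(BJ)/def2-SVP in the gas phase, in electronic energy, above the separated molecules. The blind forecast of 18.0 kcal/mol for the barrier in electronic energy above the separated molecules at ωB97M-V/def2-TZVP//B3LYP-D3(BJ)/def2-SVP in the gas phase proved 0.9 kcal/mol too high, which counts as a hit.

Is there another place to count from? The two partners also form a complex. Seen from it, the same saddle point has an 18.3 kcal/mol barrier at ωB97M-V/def2-TZVP//B3LYP-D3(BJ)/def2-SVP in the gas phase, in electronic energy, above the complex of the two partners. How far apart do the two zeros lie on the method that built the geometries? Counted from the complex of the two partners the barrier in electronic energy at B3LYP-D3(BJ)/def2-SVP in the gas phase is 2.9 kcal/mol higher than counted from the separated molecules. Keep basis-set superposition in mind: with a double-zeta basis, partners that sit close use each other's basis functions, so the complex and the saddle point both come out a few kcal/mol too low relative to the separated molecules.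

A sceptic would next hold the structures fixed and change only the method. Level after level on the same structures (the saddle point and the minima on both sides, from B3LYP-D3(BJ)/def2-SVP), the barrier in electronic energy above the separated molecules in the gas phase reads 10.6 kcal/mol at B3LYP-D3(BJ)/def2-SVP, 13.2 kcal/mol at M06-2X/6-31G(d), 15.0 kcal/mol at ωB97X-D/def2-SVP, 17.9 kcal/mol at ωB97X-D/def2-TZVP and 17.1 kcal/mol at ωB97M-V/def2-TZVP. How far does each method stand from the one that built the geometries? Set against B3LYP-D3(BJ)/def2-SVP, M06-2X/6-31G(d)//B3LYP-D3(BJ)/def2-SVP raises the barrier, counted from the separated molecules, by 2.6 kcal/mol; both barriers are in electronic energy in the gas phase. Next, set against B3LYP-D3(BJ)/def2-SVP, ωB97X-D/def2-SVP//B3LYP-D3(BJ)/def2-SVP raises the barrier, counted from the separated molecules, by 4.4 kcal/mol; both barriers are in electronic energy in the gas phase. Then, set against B3LYP-D3(BJ)/def2-SVP, ωB97X-D/def2-TZVP//B3LYP-D3(BJ)/def2-SVP raises the barrier, counted from the separated molecules, by 7.3 kcal/mol; both barriers are in electronic energy in the gas phase.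

One question about the barrier remains: does a surrounding medium move it? At B3LYP-D3(BJ)/def2-SVP, in electronic energy, a conductor-like polarizable continuum model of toluene in place of the gas phase moves the barrier, counted from the separated molecules, by 0.3 kcal/mol: the two values count as about the same. Next, at B3LYP-D3(BJ)/def2-SVP, in electronic energy, the SMD (solvation model based on density) continuum model of toluene in place of the gas phase moves the barrier, counted from the separated molecules, by 0.3 kcal/mol: the two values count as about the same. Two further continuum models remain to be checked. At B3LYP-D3(BJ)/def2-SVP, in electronic energy, a conductor-like polarizable continuum model of acetonitrile in place of the gas phase moves the barrier, counted from the separated molecules, by 0.6 kcal/mol: the two values count as about the same. Finally, at B3LYP-D3(BJ)/def2-SVP, in electronic energy, the SMD (solvation model based on density) continuum model of acetonitrile in place of the gas phase moves the barrier, counted from the separated molecules, by 0.9 kcal/mol: the two values count as about the same.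

Where does the step lead? The step has a reaction energy of -46.8 kcal/mol at ωB97M-V/def2-TZVP//B3LYP-D3(BJ)/def2-SVP in the gas phase, in electronic energy, between the separate, relaxed molecules of the two sides. The path has a reaction energy of -42.2 kcal/mol at ωB97M-V/def2-TZVP//B3LYP-D3(BJ)/def2-SVP in the gas phase, in electronic energy, between the minima at the two ends of the path. The same path has a reaction energy of -36.9 kcal/mol at B3LYP-D3(BJ)/def2-SVP in the gas phase, in electronic energy, between the minima at the two ends of the path. The blind forecast of -38.0 kcal/mol for the reaction energy in electronic energy between the separate, relaxed molecules of the two sides at ωB97M-V/def2-TZVP//B3LYP-D3(BJ)/def2-SVP in the gas phase proved 8.8 kcal/mol too high.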